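What can be read off the drawn structures before any number is asked for? The ketene `O=[C:5]=[CH:4]C(F)(F)F` has a carbonyl carbon, C5, that carries only its oxygen and its double bond to C4. C4 bears a hydrogen and the trifluoromethyl group. The ring partner `C[C:1]1=[CH:9]C1` is a three-membered ring with one double bond, C1-C9. C1 carries a methyl group, C9 a hydrogen. The two ends of each partner are unlike, so there are two ways of joining them.

Which bonds does each way need? On path 2, C5-C9 forms and C4-C1 forms, giving `C[C@:1]12C[C@H:9]1[C:5](=O)[C@H:4]2C(F)(F)F`. In this product the carbon with the trifluoromethyl group is bonded to the carbon with the methyl group. On path 1, C5-C1 forms and C4-C9 forms, giving `C[C@]12C[C@H]1[C@@H](C(F)(F)F)C2=O`. Here the carbonyl carbon is the neighbour of the methyl-bearing carbon. Both products are four-membered ketones fused to the three-membered ring.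

What would somebody say who has only these drawings? The forecaster pictured C5 as the electrophilic end of the ketene, whose bond to the ring partner should form well ahead of the other one. Positive character was expected to build on the ring carbon that is not yet bonded. The forecaster reasoned that the methyl-bearing C1 would tolerate such charge better than C9. The forecaster weighed the nearness of the trifluoromethyl group to the methyl-bearing carbon on path 2 as a counterargument, but it thought that the still long second bond would let this be only partly felt. The forecaster expected that path 2 would have the lower barrier, by a clear though not wide margin.

To test this, an energy scale has to be fixed: barriers are counted from the separated molecules; unless something else is named they are given in electronic energy, in the gas phase, at ωB97M-V/def2-TZVP//B3LYP-D3(BJ)/def2-SVP. On the question of which barrier stands where, the blind forecast that path 2 would have the lower barrier holds: the barrier in electronic energy above the separated molecules at ωB97M-V/def2-TZVP//B3LYP-D3(BJ)/def2-SVP in the gas phase on path 2, 17.1 kcal/mol, is lower than that on path 1, 21.4 kcal/mol. The blind forecast of 3.0 kcal/mol for the gap by which path 2 would lie below the other, both barriers taken in electronic energy above the separated molecules at ωB97M-V/def2-TZVP//B3LYP-D3(BJ)/def2-SVP in the gas phase, came out 1.3 kcal/mol too small, which counts as a hit.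

What is the verdict of the calculation itself? In the computed comparison, path 2 is favoured over path 1, of the paths computed. As to the size of the separation, the barrier in electronic energy above the separated molecules at ωB97M-V/def2-TZVP//B3LYP-D3(BJ)/def2-SVP in the gas phase of path 1 lies 4.3 kcal/mol above that of path 2.

Do the products tell the paths apart? For the two sides of the reaction, the reaction energy in electronic energy between the separate, relaxed molecules of the two sides at ωB97M-V/def2-TZVP//B3LYP-D3(BJ)/def2-SVP in the gas phase on path 2, -53.6 kcal/mol, and that on path 1, -53.5 kcal/mol, are about the same.

What has to be known next is what the two saddle points look like, and that needs a definition: the charges are IAO charges and the bond orders are of Wiberg's kind, in the IAO basis, at B3LYP-D3(BJ)/def2-SVP. Where along the way do they lie? By the bond orders, the transition state is central in both paths. Which features do they share? In the calculation, the two paths are about the same in the mean share of their change in bond order that the two forming bonds have made, the charge on C4 and the charge on C5, all at the transition state.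

Which bond is further on in each? For the one, C5-C9 is further along than C4-C1 at the transition state of path 2. For the other, at the transition state of path 1, C4-C9 is less advanced than C5-C1. How evenly do the bond changes run? On that measure, the synchronicity at the transition state of path 2, 0.51, is smaller than that at the transition state of path 1, 0.57.

What do the two ring carbons carry? The optimised saddle point has 0.17 e on C1 at the transition state of path 2 and -0.15 e on C9. Its rival has 0.02 e on C1 at the transition state of path 1 and -0.02 e on C9.

A sceptic's remaining question is how the barriers look at the level of the geometries: the barrier in electronic energy above the separated molecules at B3LYP-D3(BJ)/def2-SVP in the gas phase on path 2, 10.3 kcal/mol, is lower than that on path 1, 14.9 kcal/mol.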